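Seen from the structures alone, the first thought goes to the five-membered ring that closes in `O=C[C:7]#[N+:2][S-:4].CC[C:6]#[C:3]C(=O)OC>>CC[c:6]1[s:4][n:2][c:7](C=O)[c:3]1C(=O)OC`. The step drawn here, read from left to right, is a 1,3-dipolar cycloaddition of a nitrile sulfide to an alkyne. Partner A is `O=C[C:7]#[N+:2][S-:4]`, which bears N2, S4 and C7, and partner B is `CC[C:6]#[C:3]C(=O)OC`, which bears C3 and C6. In partner A the chain runs from the formyl group through C7 to N2 and on to S4, with C7 and N2 joined by a triple bond as drawn, a formal plus charge on N2 and a formal minus charge on S4. In partner B a triple bond joins C3 to C6; C3 bears the methyl ester group and C6 bears the ethyl group. In the drawn product S4 is bonded to C6 and N2, N2 to C7, C7 to C3, and C3 to C6. The formyl group stays on C7, the ester group on C3 and the ethyl group on C6. The two bonds that form are C7-C3 and S4-C6.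

The forecaster reasoned that this ring closure should be strongly exothermic. It reasoned that the transition state should therefore sit early, with both forming bonds still long. A nitrile sulfide was thought to be a reactive dipole with a small gap between its frontier orbitals. The forecaster judged that an alkyne bearing an ester group would be a good partner. The forecaster argued that the formyl group on C7 would withdraw electron density from the dipole and slightly dampen the sulfur end. It thought that the ethyl group on C6 would hinder the approach of sulfur a little and polarise the alkyne, and it mistook C3 for the more electrophilic carbon, which in this alkyne is C6, β to the ester group. The forecaster concluded that these effects together would fix the height of the barrier. The forecaster argued that the pairing of C7 with C3 had the better orbital match, and that this bond would be the more advanced one. It reasoned that S4-C6 would be intrinsically longer since sulfur was a large atom.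

The question now is how long the two new contacts are. The optimised structure has C7-C3 measuring 2.32 Å at the transition state. The forecast of 2.25 Å for C7-C3 is 0.07 Å shorter than the calculated value and counts as a hit. The contact at the sulfur end comes to S4-C6 measuring 2.87 Å. The forecast of 2.50 Å for S4-C6 is 0.37 Å shorter than the calculated value. The closed ring has C7-C3 measuring 1.44 Å at the product end of the path and S4-C6 measuring 1.73 Å.

Lengths of different atom pairs are hard to set side by side, and bond orders give a common scale. By bond order is meant the Wiberg bond order in the IAO basis, by charge the IAO charge, at B3LYP-D3(BJ)/def2-SVP. The new contacts show C7-C3 with a bond order of 0.21 at the transition state and S4-C6 with a bond order of 0.18. The bonds drawn triple in the partners stand at C7-N2 with a bond order of 2.13 and C3-C6 with a bond order of 2.53. How far have the new bonds come? C7-C3 has covered 17% of the way to its product bond order, and S4-C6 has covered 15% of the way to its product bond order. On average the two forming bonds stand at 16% of their change in bond order. The path runs in one stage. The blind forecast that the transition state would be early holds: this is an early transition state.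

Energies remain. For these, unless something else is named, an energy here is an electronic energy at ωB97M-V/def2-TZVP on geometries from B3LYP-D3(BJ)/def2-SVP in the gas phase, and a barrier is counted from the separated molecules. The step as a whole carries a reaction energy in electronic energy between the separate, relaxed molecules of the two sides at ωB97M-V/def2-TZVP//B3LYP-D3(BJ)/def2-SVP in the gas phase that comes to -95.2 kcal/mol. The frontier orbitals come next, since two pairings between the partners are open. The gap from the HOMO of partner A to the LUMO of partner B at B3LYP-D3(BJ)/def2-SVP, 5.8 eV, is larger than the gap from the HOMO of partner B to the LUMO of partner A at B3LYP-D3(BJ)/def2-SVP, 4.2 eV. The cost of reaching the transition state divides into distortion and interaction. The electronic distortion energy of partner A at B3LYP-D3(BJ)/def2-SVP in the gas phase, 10.6 kcal/mol, is larger than that of partner B, 8.0 kcal/mol. The 10.6 kcal/mol of electronic energy to distort partner A, the 8.0 kcal/mol of electronic energy to distort partner B and the electronic interaction energy of -16.4 kcal/mol between them add up to the barrier of 2.2 kcal/mol in electronic energy above the separated molecules at B3LYP-D3(BJ)/def2-SVP in the gas phase. The climb itself comes out as a 6.8 kcal/mol barrier in electronic energy above the separated molecules at ωB97M-V/def2-TZVP//B3LYP-D3(BJ)/def2-SVP in the gas phase. The blind forecast of 13.0 kcal/mol for the barrier in electronic energy above the separated molecules at ωB97M-V/def2-TZVP//B3LYP-D3(BJ)/def2-SVP in the gas phase lies 6.2 kcal/mol over the calculated value.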